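In `C[Si](C)(C)[C:7]1=[C:4](Cl)[CH2:9][C:6](=[O:2])[CH2:8]1>>C[Si](C)(C)[C:7]([C:4](Cl)=[CH2:9])=[CH2:8].[C-:6]#[O+:2]`, the left side carries a trimethylsilyl group on C7 and a chlorine on C4, the two carbons of the ring double bond, and each of these has a methylene neighbour, C8 on C7 and C9 on C4, which in turn joins the carbonyl carbon C6. The step drawn here, read from left to right, is a cheletropic loss of carbon monoxide from a cyclic ketone to a diene. The ketone is a five-membered ring and the only molecule on its side. The right side holds two molecules: an open-chain diene and carbon monoxide. Two bonds break, C9-C6 and C8-C6. No new bond joins two atoms that were apart on the left. C6 has three partners in the ketone, namely C8, C9 and O2, and one in carbon monoxide, namely O2. C9-C4 rises to a double bond, and C7-C8 rises to a double bond. C9 and C8 are the two methylene ends of the diene. C4-C7 drops to a single bond and is the middle link of the diene. C6-O2 rises to a triple bond in carbon monoxide, where C6 carries the negative formal charge and O2 the positive one. Electronic energies in the gas phase are used throughout; each reaction energy is taken between the separate, relaxed molecules of the two sides; both levels are run on one set of geometries, from B3LYP-D3(BJ)/def2-SVP. For this step the calculation gives a reaction energy of 33.3 kcal/mol at B3LYP-D3(BJ)/def2-SVP and of 27.6 kcal/mol at ωB97M-V/def2-TZVP; the shift is -5.7 kcal/mol. Within the class, over 454 counted steps, the same change of level shifts the reaction energy by -4.6 kcal/mol in the median, by -6.5 kcal/mol to -3.4 kcal/mol in eight of ten; among those counted, this step lies inside that span. As to a further step of the class, take 4.6 kcal/mol off the value at B3LYP-D3(BJ)/def2-SVP, and the result estimates that step's reaction energy at ωB97M-V/def2-TZVP, usually to within 1.9 kcal/mol (how far that span reaches from its median); such a margin covers the move from one level to the other and says nothing of the error left at the second. Worked on this step, 33.3 kcal/mol less 4.6 kcal/mol makes 28.7 kcal/mol, where ωB97M-V/def2-TZVP gives 27.6 kcal/mol; the two values lie 1.1 kcal/mol apart, inside the margin.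

How often such an estimate holds was counted on some computed cases of the class; for further cases it may hold less often.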